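Start with the groups on the reacting atoms, in the reaction as drawn: `CC(=O)[N-:5][N+:2](C)=[CH2:7].CC(=O)N[CH:8]=[CH2:6]>>CC(=O)N[C@H:8]1[CH2:7][N:2](C)[N:5](C(C)=O)[CH2:6]1`. As drawn, from left to right, this step is a 1,3-dipolar cycloaddition of an azomethine imine to an alkene. What sits at each reacting atom? On the left you have the azomethine imine: N5 carries the negative charge and an acetyl group, N2 carries the positive charge and a methyl group, and C7 is a methylene end, double-bonded to N2. The alkene is the partner: C8 bears one hydrogen and an acetamido group, attached through its nitrogen, and C6 is a methylene end. Which bonds change? C7-C8 forms, joining the carbon with the acetamido group to the methylene end of the azomethine imine, and N5-C6 forms, joining the nitrogen with the acetyl group to the methylene end of the alkene. C7-N2 drops to a single bond, and so does C8-C6. What do you get? One molecule with a five-membered ring, running C8, C7, N2, N5, C6, with no formal charges. C8 is drawn there as a stereocentre. The level is B3LYP-D3(BJ)/def2-SVP throughout, and the kind of energy is electronic; every barrier is taken from the separated molecules; the structures are the gas-phase ones throughout, and a solvent model is laid on them in single-point calculations. For this step the calculation gives a barrier of 7.9 kcal/mol in the gas phase and of 10.7 kcal/mol in a conductor-like polarizable continuum model of acetonitrile, a shift of +2.8 kcal/mol with the change of medium. With 221 steps of this class counted, the same change of medium shifts the barrier by +3.0 kcal/mol in the median, and by +1.4 kcal/mol to +5.1 kcal/mol in eight of ten; this step, itself counted, lies within that span. If a further step of this class is in question, its barrier in the gas phase plus 3.0 kcal/mol stands for the one in the conductor-like model of acetonitrile, the margin being 2.1 kcal/mol, the farthest that the span runs from its median; the margin is as wide as the shift scatters in the class and says nothing of a model's accuracy; with 2.1 kcal/mol of margin on 3.0 kcal/mol, eight cases of ten share the sign of the shift, while its size runs from +1.4 kcal/mol to +5.1 kcal/mol. Taking this step as the case, 7.9 kcal/mol plus 3.0 kcal/mol is 10.9 kcal/mol; the barrier computed in the conductor-like model of acetonitrile is 10.7 kcal/mol, and that leaves 0.2 kcal/mol, inside the margin; had nothing been added, 2.8 kcal/mol would lie between the two.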